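Look at this reaction with me: `C1CC1[N+:1](=[CH2:7])[O-:9].C[C:4]#[C:8]c1cccc(F)c1>>C[C:4]1=[C:8](c2cccc(F)c2)[CH2:7][N:1](C2CC2)[O:9]1`. Start with the bonds you have to make and break. Two bonds form, C7-C8 and O9-C4, and in the drawing no bond breaks outright. Of the bonds already there, C7-N1 drops to a single bond, and C8-C4 is drawn triple on the left and double on the right. The step drawn here, read from left to right, is a 1,3-dipolar cycloaddition of a nitrone to an alkyne.

Now read the two partners atom by atom. On the left you have N1, with a formal positive charge. It carries a cyclopropyl ring, a double bond to the methylene carbon C7, and O9 with its formal negative charge. So C7, N1 and O9 make a chain of three atoms, and you can see that its two ends are the atoms that take up the new bonds. In the second partner, C4 and C8 are joined by the triple bond. C4 carries a methyl group, and C8 carries a phenyl ring with a fluorine in the meta position.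

Then go to the right-hand side. The new ring holds five atoms. Trace it yourself: from O9 through N1 and C7 to C8 and C4, and back to O9. C7 now stands between N1 and C8, N1 keeps its cyclopropyl ring, and N1 and O9 carry no formal charge.

Two conventions, and then we walk the path. Unless something else is named, barriers are counted from the complex of the two partners and given in electronic energy, in the gas phase, at B3LYP-D3(BJ)/def2-SVP. And by bond order is meant the Wiberg bond order in the IAO basis, by charge the IAO charge.

Fix your eye on C7-C8 and O9-C4 in the calculated path: the point at 27% of the stretch of the path in which the bonds change has an electronic energy at B3LYP-D3(BJ)/def2-SVP in the gas phase of 16.2 kcal/mol above the complex of the two partners, with 2.39 Å for C7-C8 (bond order 0.16), 2.22 Å for O9-C4 (0.18).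

Where does the transition state lie? The transition state comes at 42% of the stretch of the path in which the bonds change. How high does it stand? The calculation gives a barrier of 18.8 kcal/mol at B3LYP-D3(BJ)/def2-SVP in the gas phase, in electronic energy, above the complex of the two partners. Beside that barrier stands a barrier of 20.7 kcal/mol at ωB97M-V/def2-TZVP//B3LYP-D3(BJ)/def2-SVP in the gas phase, in electronic energy, above the complex of the two partners.

How far have the two forming bonds come there? In the computed structure, the two forming bonds have made 33% of their change in bond order at the transition state, on average: by that measure (under 40% early, over 60% late) it is early; where it lies on the way, in per cent of the stretch, is another measure. The path runs in one stage.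

Now return to C7-C8 and O9-C4 once more: the point at 98% of the stretch of the path in which the bonds change has an electronic energy at B3LYP-D3(BJ)/def2-SVP in the gas phase of 23.4 kcal/mol below the complex of the two partners, with 1.55 Å for C7-C8 (bond order 0.95), 1.42 Å for O9-C4 (0.99). The point at 98% of that stretch is not the path's end: its energy stands 14.1 kcal/mol above the minimum at the product end of the path. The computed step has a reaction energy of -37.5 kcal/mol at B3LYP-D3(BJ)/def2-SVP in the gas phase, in electronic energy, between the minima at the two ends of the path.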